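`CC(C)(C)[C@:8]1([N+:3](=[O:6])[O-:4])CCC[CH2:9]1`

Starting from the drawing: C8 is a ring carbon bearing both a tert-butyl group and a nitro group, and its ring neighbour C9 is a methylene carbon with H9 as one of its two hydrogens: `CC(C)(C)[C@:8]1([N+:3](=[O:6])[O-:4])CCC[CH2:9]1>>CC(C)(C)[C:8]1=[CH:9]CCC1.[N:3](=[O:6])[OH:4]`. The step drawn here, read from left to right, is a five-centre loss of nitrous acid from a nitroalkane. The reactant is built on a five-membered carbon ring, a cyclopentane. C8 carries no hydrogen: its four neighbours are N3, C9, the other ring methylene carbon next to it and the quaternary carbon of the tert-butyl group. The other way round the ring, three unlabelled methylene carbons link C9 back to C8, and none of their bonds changes. The nitro group is drawn with a formal plus charge on N3, a double bond from N3 to O6 and a single bond from N3 to O4, and O4 carries the formal minus charge. The two formal charges cancel, and the molecule as drawn is neutral. Now the changes in this one step. Two bonds break, H9-C9 and C8-N3, and one forms, H9-O4. C9-C8 rises to a double bond. On the right of the arrow stand two neutral molecules. The hydrocarbon `CC(C)(C)[C:8]1=[CH:9]CCC1` is a cyclopentene whose new double bond joins C8, which still bears the tert-butyl group, to C9, which now bears one hydrogen. The other molecule, `[O:6]=[N:3][OH:4]`, is nitrous acid, with the former H9 now on O4 and N3 free of formal charge; the drawing has the double bond to O6 and the single bond to O4 on both sides of the arrow. On geometries from B3LYP-D3(BJ)/def2-SVP throughout: electronic energies in the gas phase, with barriers from the reactant at its lowest located minimum. 36.8 kcal/mol at B3LYP-D3(BJ)/def2-SVP, 39.3 kcal/mol at ωB97M-V/def2-TZVP: this step's barrier moves by +2.5 kcal/mol between the two. For that change the class's median is +3.1 kcal/mol over 37 steps computed alike; eight of ten lie between +2.5 kcal/mol and +3.7 kcal/mol; this step lies at the lower edge of that span. For a next step of this class computed alike: add the class's median to the barrier at B3LYP-D3(BJ)/def2-SVP and allow for 0.6 kcal/mol: in eight of ten or more of these steps the sum lay that near the barrier at ωB97M-V/def2-TZVP. For this step the sum is 39.9 kcal/mol and the barrier at ωB97M-V/def2-TZVP 39.3 kcal/mol: 0.6 kcal/mol apart, within the allowance; with nothing added the two barriers lie 2.5 kcal/mol apart; this step is one of the 37 steps counted.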